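How high is the barrier when one benzene ring of this molecule turns past the other? Let us start from the drawing and take it slowly: `[cH:9]1ccc[c:11]([O:1]C)[c:6]1-[c:5]1[cH:2]ccc[c:8]1[NH:4][C:10](=O)[C@@H]1CCCN1C(CCc1nc2ccccc2[nH]1)=O`. Two benzene rings hang together through the single bond C6-C5, and all the motion we care about runs around that bond. The energies and structures stem from OrbMol v2, which is a neural network potential. Now read the motion off the drawing. The step is a biaryl-type turn through the plane. Ring atoms flank that bond on both sides, and each carries something of its own. Around C6-C5, C9 bears a hydrogen, C11 bears a methoxy group, C2 bears a hydrogen and C8 bears a nitrogen substituent. Follow N4 outward: it belongs to an amide, N4-C10, whose carbonyl carbon C10 sits on a pyrrolidine ring with one stereocentre. The ring nitrogen of that pyrrolidine carries a further amide, and from its carbonyl a chain of two methylene groups runs to a benzimidazole.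

The drawing leaves several things open. Which atoms meet as the rings pass? How far does the bond turn, and what happens to that long arm on the way? How tight do the contacts get, and what does the passage cost?

Begin with the meeting of the neighbours. At the top C11 faces C2 and C9 faces C8. A second flat form, C11 beside C8, was left out. Now follow the geometry through the three points. The twist about C6-C5 reads 3° at the top, against about 60° at the outset and about 60° at the finish, and at the top the torsion C11-C6-C5-C8 comes to 177°. C6-C5 passes from 1.49 Å at the outset to 1.51 Å at the top and to 1.49 Å at the finish. The angle C9-C6-C5 runs from 120° through 121° at the top to 120°. Next come the contacts on each side. Where C11 passes C2, O1···H2 closes to 1.93 Å at the top. Where C9 passes C8, the nearest approach is H9···N4 at 2.12 Å. The group joined through C8-N4 turns as well.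

That leaves the cost, the figure you asked for. Barriers count from the starting form, as gas-phase electronic energy. The path crosses a saddle point 15.8 kcal/mol above the start. The path was followed from one starting conformer. The same profile gives a barrier of 14.7 kcal/mol for the way back, and the step ends 1.1 kcal/mol above its start. A last note on where these energies stand. The potential approximates ωB97M-V/def2-TZVPD.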